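`[CH2:9]=[S+:8][O-:5].C/[CH:3]=[CH:2]\c1ccncc1>>C[C@H:3]1[CH2:9][S:8][O:5][C@H:2]1c1ccncc1`

`[CH2:9]=[S+:8][O-:5].C/[CH:3]=[CH:2]\CO>>C[C@H:3]1[CH2:9][S:8][O:5][C@H:2]1CO`

Read from left to right, both reactions drawn here are of one class: each is a 1,3-dipolar cycloaddition of a sulfine (a thiocarbonyl oxide) to an alkene.

The 4-pyridyl member and the hydroxymethyl member differ at one position, the group on C2: the 4-pyridyl member carries there a pyridine ring, joined through the ring carbon opposite its nitrogen, and the hydroxymethyl member carries a methylene carbon bearing a hydroxyl group. The rest of the two drawings is common to both. The dipole is the same molecule in each reaction: the sulfine, with its methylene carbon C9 doubly bonded to S8 and with O5 singly bonded to S8; S8 has a formal positive charge and O5 a formal negative one. The alkene partner has the double bond C3-C2, drawn cis, with a methyl group on C3. In both reactions two bonds form, C9-C3 and O5-C2, and no bond breaks; C9-S8 drops to a single bond, and so does C3-C2. The varied group stands directly on a reacting atom, C2, which gains the new bond to O5. Each product is an uncharged, saturated five-membered ring of C3, C9, S8, O5 and C2, with sulfur and oxygen adjacent. In it C2 and C3 are stereocentres, C3 carries the methyl group, and C2 carries the varied group.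

The kind of energy and the medium stay the same throughout: electronic energy, in the gas phase; a barrier means, for both members, the height above the separated molecules; gaps of 1.0 kcal/mol or less are left uncalled; the geometries come from B3LYP-D3(BJ)/def2-SVP for both levels. Each member's transition state is the exo one; the endo paths are not compared here. The 4-pyridyl member's barrier stands at 10.2 kcal/mol and the hydroxymethyl member's at 4.0 kcal/mol at B3LYP-D3(BJ)/def2-SVP: the hydroxymethyl member has the lower barrier, by 6.2 kcal/mol. At ωB97M-V/def2-TZVP one finds a barrier of 21.7 kcal/mol for the 4-pyridyl member and of 15.2 kcal/mol for the hydroxymethyl member: the two lie 6.5 kcal/mol apart, and the hydroxymethyl member has the lower barrier. With the change of level the 4-pyridyl member's barrier moves by +11.5 kcal/mol and the hydroxymethyl member's by +11.2 kcal/mol; the gap between the two, counted as the hydroxymethyl member's barrier less the 4-pyridyl member's, changes from -6.2 kcal/mol to -6.5 kcal/mol, by 0.3 kcal/mol. Taking the counted pairs of the class together, 457 pairs of 357 reactions, a single barrier moves by a median of 11.6 kcal/mol, the gap of a pair by a median of 0.7 kcal/mol, signs left aside; eight of ten gaps stay within 1.2 kcal/mol; of the 309 pairs with a called gap at B3LYP-D3(BJ)/def2-SVP the order is the same at ωB97M-V/def2-TZVP for 261, the other way round for none and too close to call for 48; this pair is one of those counted. If a further pair of this class is in question, the gap at ωB97M-V/def2-TZVP is estimated as the gap at B3LYP-D3(BJ)/def2-SVP, plus or minus 1.2 kcal/mol in eight cases of ten; a single barrier is another matter: its median move, 11.6 kcal/mol, is at least twice the gap's, 0.7 kcal/mol; how true either level is lies outside these numbers. The gap of this pair moves by 0.3 kcal/mol, which lies within the 1.2 kcal/mol that covers eight cases of ten; the order of the two holds, with the hydroxymethyl member the lower at B3LYP-D3(BJ)/def2-SVP as at ωB97M-V/def2-TZVP.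

How often such an estimate holds was counted on some computed cases of the class; for further cases it may hold less often.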